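`O(c1c([cH:1][c:5](-[c:3]2[n:4]c3n([c:2]2C2C(C(OC)=O)=C(C)NC(C)=[C:7]2C(=O)OC)ccs3)[c:8](c1)[O:9]C)Br)C`

I start with the rings. An imidazole ring and a thiazole ring share a bond and make a fused core. From C2 of that core, a single bond runs to the saturated carbon of a dihydropyridine ring. From C3, a single bond runs to C5 of a benzene ring.

`O(c1c([cH:1][c:5](-[c:3]2[n:4]c3n([c:2]2C2C(C(OC)=O)=C(C)NC(C)=[C:7]2C(=O)OC)ccs3)[c:8](c1)[O:9]C)Br)C`

The dihydropyridine ring carries methyl ester groups and methyl groups, and C7 is the ring carbon holding one of those esters. The benzene ring carries a bromine and methoxy groups, and O9 sits on C8. The neural network potential OrbMol v2 produced the energies and geometries. I pick out the moving part. It is C3-C5, the link between the core and the benzene ring. The motion is a biaryl-type turn through the plane. Of the four atoms beside the axis, N4 is bare, C2 bears a branched alkyl carbon, C1 bears a hydrogen and C8 bears a methoxy group. At the transition state C2 faces C1 and N4 faces C8. A second flat form, C2 beside C8, was left out.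

The forecaster weighed the groups around the axis. The aryl ring looked slim at its edges, whereas the saturated carbon on C2 looked very bulky beside the bare N4, and the forecaster therefore pictured a strongly twisted minimum, with the aryl ring standing side-on to the large neighbour. The splayed geometry of the fused imidazole ring, some conjugation and an attraction between the N4 side and the aryl edge seemed to hold the twist well short of perpendicular. In the flat form, H1 was judged to press against the group on C2, which could rotate its own hydrogen toward H1 while C7 and its ester bent away. On the far side, the forecaster saw O9 meeting N4 with their lone pairs repelling, but no real clash, and the methoxy group keeping its methyl turned away in the aryl plane. Angles at C3 and C5 were thought to open and the rings to buckle a little, with regained conjugation paying back part of the cost. Since the opposite passage would drive the methoxy group into the bulky group, this one seemed the favourable route, and the forecaster settled on a moderate barrier.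

Now I open the calculation. How far does the benzene ring swing? The twist about C3-C5 moves from about 70° through 2° at the saddle point to about 85°. The guess of 55° for the twist at the start was about 15° too narrow. I want the exact line-up of the rings. The torsion angle C2-C3-C5-C8 is -177° in the transition structure. What do the bonds at the hinge do? C3-C5 goes from 1.47 Å through 1.48 Å in the transition structure to 1.48 Å. At the start the angle C2-C3-C5 is 125°, at the transition state 130°, at the end 125°. Then I look for the tightest contacts, taking each side of the hinge in turn. Where C2 passes C1, C7···H1 closes to 2.45 Å at the saddle point. Where N4 passes C8, the nearest approach is N4···O9 at 2.61 Å. That finishes the geometry, and I note where the energies come from. The potential imitates ωB97M-V/def2-TZVPD. I set the scale before I read anything off it. Gas-phase electronic energy is meant, measured from the first minimum. The second minimum sits 1.5 kcal/mol above the first. What does the passage cost? Its profile holds a climb of 11.8 kcal/mol to the saddle point and a barrier of 10.3 kcal/mol for the way back. The path began from one initial conformer. Now I turn to the verdict. On the barrier the forecaster offered 8.0 kcal/mol, which is 3.8 kcal/mol too low.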